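Bonds to make in `C=C[C:9](C(=O)OC)=[N+:5]=[N-:7].C[C:2]#[C:3]Br>>C=C[C@@:9]1(C(=O)OC)[N:5]=[N:7][C:2](C)=[C:3]1Br`: C9-C3 and N7-C2. Bonds to cut back: C9-N5 drops to a single bond, and C3-C2 drops from a triple to a double bond. Nothing breaks outright in the drawing, and N5-N7 stands as a double bond on both sides.

On the left, C9 is the diazo carbon: it holds the vinyl group, the ester group and N5, and the chain runs on to N7 at its end. N5 carries the formal plus charge and N7 the formal minus charge. The other reactant is an alkyne with two different ends: C2 bears the methyl group and C3 the bromine.

On the right, the chain C9, N5, N7 has closed onto those two alkyne carbons, and the product is a five-membered ring of C9, N5, N7, C2 and C3. The pairing of the ends is the thing to read with care: the bromine-bearing C3 is joined to C9, and the methyl-bearing C2 is joined to N7. The formal charges are gone in the product, and the ring holds a double bond between N5 and N7 and another between C2 and C3. C9 now has four different substituents, namely N5, C3, the vinyl group and the ester group, and the drawing gives it one fixed configuration. The vinyl group and the ester group stay outside the ring, unchanged as drawn. No atom leaves: the product holds every atom of both reactants.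

The reaction is one step: C9-C3 and N7-C2 form in the same step. At the saddle point the reacting atoms form a ring of five atoms, and the ester's carbonyl group is s-trans to the reacting C9-N5 double bond.

Each number in a solvent rests on single points at the gas-phase geometries, in electronic energy at B3LYP-D3(BJ)/def2-SVP, and is set against the gas phase; the barrier is counted from the complex of the two partners; up to 0.5 kcal/mol counts as about the same. The calculation gives this step a barrier of 23.4 kcal/mol in the gas phase. In acetonitrile the conductor-like model raises the barrier by 0.6 kcal/mol and SMD raises it by 0.2 kcal/mol: the second counts as about the same as in the gas phase. In toluene the conductor-like model raises the barrier by 0.3 kcal/mol and SMD leaves it unchanged to the tenth of a kcal/mol: both count as about the same as in the gas phase. Acetonitrile and toluene leave the barrier about where the other does, 0.3 kcal/mol apart, both in the conductor-like model. The charges are IAO charges. The labelled atoms are C9, N5, N7, C2 and C3, the ring atoms of the product as drawn; at them C9-C3 and N7-C2 form, C9-N5 drops to a single bond and C3-C2 drops from a triple to a double bond. The labelled atoms bear 0.23 e less charge, whatever its sign, at the transition state than at the reactant end of the path. Of every 100 steps computed alike whose labelled atoms bear over 0.10 e less charge, signs aside, at the transition state, acetonitrile in the conductor-like model lowers the barrier in 31, leaves it about the same in 35 and raises it in 34: this step is one of the 34 with the higher barrier; in SMD acetonitrile leaves this step's barrier about the same.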